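What has to change in `C[C@@H:1]1[CH:7]=[C:3](C2CCC2)[O:6]1>>C/[CH:1]=[CH:7]/[C:3](C1CCC1)=[O:6]`? O6-C1 breaks. C7-C1 rises to a double bond, O6-C3 rises to a double bond, and C3-C7 drops to a single bond. The oxygen-containing ring of the reactant has four members, and the product has lost that ring.

The step drawn here, read from left to right, is a four-electron ring opening of a 2H-oxete.

A sceptic needs two things settled before accepting any figure for this step. How high is the saddle point between these two structures? And what does "the barrier" mean when one saddle point can carry several numbers? Which kind of energy is quoted, from which level, in which medium?

Energies are given in electronic energy at ωB97M-V/def2-TZVP//B3LYP-D3(BJ)/def2-SVP in the gas phase, unless something else is named, and a barrier is counted from the reactant at its lowest located minimum. On that footing the calculation gives the step a 26.8 kcal/mol barrier in electronic energy above the reactant at its lowest located minimum at ωB97M-V/def2-TZVP//B3LYP-D3(BJ)/def2-SVP in the gas phase.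

What becomes of that figure once the vibrations count? With the zero-point term included, the step shows a 24.7 kcal/mol barrier in electronic energy with zero-point energy above the reactant at its lowest located minimum at ωB97M-V/def2-TZVP//B3LYP-D3(BJ)/def2-SVP in the gas phase. The enthalpy of activation is the enthalpy of the saddle point minus the enthalpy of the reactant. Next comes a 25.0 kcal/mol barrier in enthalpy above the reactant at its lowest located minimum at ωB97M-V/def2-TZVP//B3LYP-D3(BJ)/def2-SVP in the gas phase.

And the free energy? The harmonic treatment brings a 23.9 kcal/mol barrier in free energy (harmonic, 1 atm) above the reactant at its lowest located minimum at ωB97M-V/def2-TZVP//B3LYP-D3(BJ)/def2-SVP in the gas phase. The standard state is the next thing to check, and here the step has a 23.9 kcal/mol barrier in free energy (harmonic, 1 M) above the reactant at its lowest located minimum at ωB97M-V/def2-TZVP//B3LYP-D3(BJ)/def2-SVP in the gas phase. What of the low modes? Their treatment after Grimme gives a 24.3 kcal/mol barrier in free energy (low modes after Grimme, 1 atm) above the reactant at its lowest located minimum at ωB97M-V/def2-TZVP//B3LYP-D3(BJ)/def2-SVP in the gas phase. Changing the standard state here as well brings a 24.3 kcal/mol barrier in free energy (low modes after Grimme, 1 M) above the reactant at its lowest located minimum at ωB97M-V/def2-TZVP//B3LYP-D3(BJ)/def2-SVP in the gas phase.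

What do other levels give on the same structures? With the saddle point and the minima on both sides kept as optimised at B3LYP-D3(BJ)/def2-SVP, the barrier in electronic energy above the reactant at its lowest located minimum in the gas phase comes to 24.7 kcal/mol at B3LYP-D3(BJ)/def2-SVP, 24.7 kcal/mol at B3LYP/6-31G(d), 31.5 kcal/mol at M06-2X/6-31G(d), 28.2 kcal/mol at PBE0-D3(BJ)/def2-SVP and 26.8 kcal/mol at ωB97M-V/def2-TZVP. Taking the levels one at a time, set against B3LYP-D3(BJ)/def2-SVP, M06-2X/6-31G(d)//B3LYP-D3(BJ)/def2-SVP raises the barrier, counted from the reactant at its lowest located minimum, by 6.8 kcal/mol, both in electronic energy in the gas phase. For the next pairing, set against B3LYP-D3(BJ)/def2-SVP, PBE0-D3(BJ)/def2-SVP//B3LYP-D3(BJ)/def2-SVP raises the barrier, counted from the reactant at its lowest located minimum, by 3.5 kcal/mol, both in electronic energy in the gas phase. A third pairing remains, and there set against B3LYP-D3(BJ)/def2-SVP, B3LYP/6-31G(d)//B3LYP-D3(BJ)/def2-SVP moves the barrier, counted from the reactant at its lowest located minimum, by 0.0 kcal/mol, which counts as about the same, both in electronic energy in the gas phase.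

What does a surrounding continuum change? Two solvents were tried, each with two models. Going from the gas phase to a conductor-like polarizable continuum model of acetonitrile at B3LYP-D3(BJ)/def2-SVP, in electronic energy, lowers the barrier, counted from the reactant at its lowest located minimum, by 2.0 kcal/mol. In the second model of that solvent, going from the gas phase to the SMD (solvation model based on density) continuum model of acetonitrile at B3LYP-D3(BJ)/def2-SVP, in electronic energy, lowers the barrier, counted from the reactant at its lowest located minimum, by 1.7 kcal/mol. The other solvent is next. Going from the gas phase to a conductor-like polarizable continuum model of toluene at B3LYP-D3(BJ)/def2-SVP, in electronic energy, lowers the barrier, counted from the reactant at its lowest located minimum, by 1.1 kcal/mol. With its second model, going from the gas phase to the SMD (solvation model based on density) continuum model of toluene at B3LYP-D3(BJ)/def2-SVP, in electronic energy, moves the barrier, counted from the reactant at its lowest located minimum, by 0.8 kcal/mol, which counts as about the same.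

Where does the step lead? The step has a reaction energy in electronic energy between the minima at the two ends of the path at ωB97M-V/def2-TZVP//B3LYP-D3(BJ)/def2-SVP in the gas phase that comes to -22.8 kcal/mol. It also shows a reaction energy in electronic energy between the minima at the two ends of the path at B3LYP-D3(BJ)/def2-SVP in the gas phase that comes to -26.7 kcal/mol.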